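What sits on and next to the reacting atoms? The step as drawn is `C[C:3]([CH3:8])=[C:7](C(F)F)[CH:6]=[O:1]>>C[C:3](=[CH2:8])/[C:7](C(F)F)=[CH:6]\[OH:1]`, and its reactant is `C[C:3]([CH3:8])=[C:7]([CH:6]=[O:1])C(F)F`. C3 carries two methyl groups, one of them the C8 group that holds H8. Across the double bond from C3, C7 carries a difluoromethyl group and a formyl group, whose carbon is C6 and whose oxygen is O1. C6 bears one hydrogen.

As drawn, from left to right, this step is a [1,5] sigmatropic shift of hydrogen from a methyl group, cis to the carbonyl group, to the oxygen of an enone or enal, giving a dienol.

Which bonds change, and between which atoms? H8-C8 breaks and H8-O1 forms. C8-C3 rises to a double bond, C3-C7 drops to a single bond, C7-C6 rises to a double bond and C6-O1 drops to a single bond.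

What is new in the product, `[CH2:8]=[C:3](C)/[C:7](=[CH:6]\[OH:1])C(F)F`? O1 is now a hydroxyl oxygen on C6, and C8 is a methylene end on C3.

One level throughout, B3LYP-D3(BJ)/def2-SVP, geometries and harmonic frequencies included; 298.15 K, an ideal gas at 1 atm; in this class one molecule passes through the saddle point; each barrier is taken from the reactant at its lowest located minimum.

Zero-point energy, thermal enthalpy and entropy all change on the way up; the first two changes, and minus the temperature times the third, make the electronic barrier a free energy of activation.

On this step a correction of -1.7 kcal/mol links the electronic barrier, 26.7 kcal/mol, to the barrier in free energy, 25.0 kcal/mol.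

225 steps counted for the class: a median correction of -1.6 kcal/mol, four in five between -2.0 kcal/mol and -1.2 kcal/mol; this step's correction lies inside that range.

To estimate a further step of this class, take 1.6 kcal/mol off its electronic barrier and expect to be within 0.4 kcal/mol, as for at least four in five counted steps.

26.7 kcal/mol less 1.6 kcal/mol leaves 25.1 kcal/mol; computed: 25.0 kcal/mol; the gap, 0.1 kcal/mol, lies inside the margin.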